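How high is the barrier of this step, and what does its transition state look like, judged from the drawing alone?

Let us start with what the forecaster could see and what it could not. It could see the structures and the bonds that change, and it could see no number from the calculation. Here is the reaction it faced: `C[S@:9](=[O:2])[C:7](C)(CCC(F)F)[CH3:1]>>C[S:9][OH:2].C[C:7](CCC(F)F)=[CH2:1]`. As drawn, from left to right, this step is a sulfoxide syn elimination.

Read the drawing from the left. S9 carries a methyl group, O2 and C7. C7 bears S9, C1, a second methyl group and a chain of three carbons that ends in two fluorines. C1 is a methyl carbon, and H1 is one of its hydrogens. On the right, S9 keeps its methyl group and stays bonded to O2, which now carries the former H1. The other product is an alkene. So H1-O2 forms, H1-C1 breaks, C7-S9 breaks, O2-S9 drops to a single bond, and C1-C7 rises to a double bond.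

Now the reasoning from those structures. The forecaster reasoned that a single flow of electrons around the reacting atoms would carry the step, with no charged intermediate along the way. It reasoned that the barrier would depend on how far C7-S9 had to stretch and how far H1 had to travel until the new bonds paid back the cost. The forecaster judged that C7-S9 would be weak at this tertiary carbon. It expected the alkyl groups on C7 to stabilise positive character there. It thought the methyl group would give H1 no electronic help. It assumed the fluorines would disfavour that positive character by a small amount. From these points the forecaster reasoned its way to one figure for the barrier. The forecaster expected H1 to stand roughly midway between C1 and O2. It guessed one length for H1-C1 and one for H1-O2 to suit. It concluded that the transition state would be central.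

Now to the calculation, one bond at a time. On the oxygen side the computed path has H1-O2 measuring 0.98 Å at the product end of the path and H1-O2 measuring 1.29 Å at the transition state. The forecast of 1.30 Å for H1-O2 proved 0.01 Å too long, which counts as a hit. On the carbon side the optimised structures have H1-C1 measuring 1.10 Å at the reactant end of the path and H1-C1 measuring 1.32 Å at the transition state. The forecast of 1.35 Å for H1-C1 proved 0.03 Å too long, which counts as a hit. For the carbon-sulfur bond the calculation has C7-S9 measuring 1.91 Å at the reactant end of the path and C7-S9 measuring 2.50 Å at the transition state.

Bond orders come next, and charges are IAO charges and bond orders are Wiberg bond orders in the IAO basis, at B3LYP-D3(BJ)/def2-SVP. The saddle point carries H1-O2 with a bond order of 0.40 at the transition state, H1-C1 with a bond order of 0.49 and C7-S9 with a bond order of 0.35. The double bond of the alkene appears here as C1-C7 with a bond order of 1.34. The bond order of C7-S9 at the transition state, 0.35, is smaller than that of H1-C1, 0.49. The sulfur atom enters as S9 with a charge of 1.00 e at the reactant end of the path and stands at the saddle point as S9 with a charge of 0.59 e at the transition state. Its oxygen partner enters as O2 with a charge of -0.88 e at the reactant end of the path and appears there as O2 with a charge of -0.70 e at the transition state.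

How far has each bond come? H1-O2 stands at 48% of its change in bond order, and H1-C1 stands at 49% of its change in bond order. C7-S9 stands at 56% of its change in bond order. The three forming and breaking bonds have made 51% of their change in bond order on average, with a synchronicity of 0.95 at the transition state. At the transition state, H1-C1 and H1-O2 are about equally far along, and along the path H1-C1 and H1-O2 change together. The path runs in one stage. On the look of the transition state, the blind forecast that the transition state would be central holds: the transition state is central.

That leaves the energy. The level is ωB97M-V/def2-TZVP//B3LYP-D3(BJ)/def2-SVP in the gas phase, the energies are given in electronic energy and a barrier is counted from the minimum at the reactant end of the path, unless something else is named. Across the whole step the calculation gives an 11.4 kcal/mol reaction energy between the minima at the two ends of the path, in electronic energy at ωB97M-V/def2-TZVP//B3LYP-D3(BJ)/def2-SVP in the gas phase. The medium comes up next. At B3LYP-D3(BJ)/def2-SVP, in electronic energy, a conductor-like polarizable continuum model of acetonitrile in place of the gas phase raises the barrier, counted from the reactant at its lowest located minimum, by 1.9 kcal/mol. At B3LYP-D3(BJ)/def2-SVP, in electronic energy, a conductor-like polarizable continuum model of toluene in place of the gas phase moves the barrier, counted from the reactant at its lowest located minimum, by 1.0 kcal/mol: the two values count as about the same. As for the height of the barrier, the barrier in electronic energy above the minimum at the reactant end of the path in the gas phase, always with the saddle point and the minima on both sides as optimised at B3LYP-D3(BJ)/def2-SVP, comes to 21.8 kcal/mol at B3LYP-D3(BJ)/def2-SVP, 29.9 kcal/mol at M06-2X/6-31G(d), 29.1 kcal/mol at ωB97X-D/6-311+G(d,p), 33.6 kcal/mol at ωB97X-D/def2-TZVP and 34.1 kcal/mol at ωB97M-V/def2-TZVP. The blind forecast of 29.0 kcal/mol for the barrier in electronic energy above the minimum at the reactant end of the path at ωB97M-V/def2-TZVP//B3LYP-D3(BJ)/def2-SVP in the gas phase proved 5.1 kcal/mol too low.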